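The bonds we have to deal with all stand in this drawing, `C[NH:7]/[N:4]=[C:2](/N)[CH:9](C)C>>C[CH2:9]C.C/[N:7]=[N:4]/[C-:2]=[NH2+]`: C9-H7 forms, C9-C2 breaks and N7-H7 breaks. Let us read it slowly. In the reactant, N7 carries a methyl group and H7, and it is singly bonded to N4. N4 is doubly bonded to C2, C2 holds an amino group and C9, and C9 in turn holds two methyl groups. So one new bond forms, two bonds break, and H7 ends up on C9.

On the right-hand side, C9 stands apart with its two methyl groups as `CCC`. The other fragment is `C/[N:7]=[N:4]/[C-:2]=[NH2+]`. There N7-N4 rises to a double bond, N4-C2 drops to a single bond and the bond from C2 to the amino nitrogen rises to a double bond; C2 carries a formal negative charge and the nitrogen of the amino group a formal positive one.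

We have no way to read a barrier off the drawing alone, so we turn to the calculation. The saddle point of this step and the minima on both sides were optimised at B3LYP-D3(BJ)/def2-SVP in the gas phase; the other levels are single points on those geometries. So what do we ask? How high does this saddle point stand? How far does its barrier differ from one level to the next? And what does the step as a whole cost?

A word on bookkeeping: energies are given in electronic energy at B3LYP-D3(BJ)/def2-SVP in the gas phase, unless something else is named, and a barrier is counted from the minimum at the reactant end of the path.

We take the shifts up front, and we begin with the dispersion term: at B3LYP-D3(BJ)/def2-SVP, in electronic energy, the D3(BJ) dispersion term moves the barrier, counted from the minimum at the reactant end of the path, by 0.4 kcal/mol, which counts as about the same. The second shift takes us to another functional and another basis set: set against B3LYP-D3(BJ)/def2-SVP, M06-2X/def2-TZVP//B3LYP-D3(BJ)/def2-SVP raises the barrier, counted from the minimum at the reactant end of the path, by 9.5 kcal/mol, both in electronic energy in the gas phase.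

Now the barriers themselves, in the same order, starting from the level of the optimisation. For this step the calculation gives a barrier of 77.4 kcal/mol in electronic energy above the minimum at the reactant end of the path at B3LYP-D3(BJ)/def2-SVP in the gas phase. Next comes a barrier of 77.0 kcal/mol in electronic energy above the minimum at the reactant end of the path at B3LYP/def2-SVP//B3LYP-D3(BJ)/def2-SVP in the gas phase. The third computed value is a barrier of 86.9 kcal/mol in electronic energy above the minimum at the reactant end of the path at M06-2X/def2-TZVP//B3LYP-D3(BJ)/def2-SVP in the gas phase.

That leaves the two ends of the path, taken in the same order. The step carries a reaction energy in electronic energy between the minima at the two ends of the path at B3LYP-D3(BJ)/def2-SVP in the gas phase that comes to 41.6 kcal/mol. Next comes a reaction energy in electronic energy between the minima at the two ends of the path at B3LYP/def2-SVP//B3LYP-D3(BJ)/def2-SVP in the gas phase that comes to 38.5 kcal/mol. The third computed value is a reaction energy in electronic energy between the minima at the two ends of the path at M06-2X/def2-TZVP//B3LYP-D3(BJ)/def2-SVP in the gas phase that comes to 48.3 kcal/mol.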